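`C[C:3]1=[CH:9][CH2:5][O:8][S@@:2](=O)[CH2:4]1>>C[C:3]([CH:9]=[CH2:5])=[CH2:4].O=[S:2]=[O:8]`

`O=[S@@:2]1[CH2:4][CH:3]=[CH:9][CH2:5][O:8]1>>O=[S:2]=[O:8].[CH2:4]=[CH:3][CH:9]=[CH2:5]`

The pair shown is made of two reactions of a single class: each time, from left to right as drawn, a retro-hetero-Diels-Alder loss of sulfur dioxide from a sultine to a diene.

One group separates the two structures: the methyl member carries a methyl group on C3, and the hydrogen member carries a hydrogen atom there. On the left-hand side of each reaction stands one molecule, a sultine with a ring of six atoms: C3, C9, C5, O8, S2 and C4. On the right-hand side stand two molecules, a diene and sulfur dioxide. The ring bonds C4-S2 and C5-O8 are gone. C4-C3 rises to a double bond, as do C9-C5 and O8-S2, and C3-C9 drops to a single bond. On both sides the changed group stands on C3, an atom whose own bonds change. On the left-hand side C3 is the ring carbon next to C4, one end of the broken C4-S2 bond. On the right-hand side C3 is an inner carbon of the diene, bonded to C4 and C9.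

Structures are not part of the comparison: reactants and products are the gas-phase ones in both media; reaction energies are ranked with their signs, the more negative being the lower, and not ranked at 1.0 kcal/mol or less apart; for both members the reaction energy is taken between the separate, relaxed molecules of the two sides, right-hand side less left-hand side; what is compared throughout is the electronic reaction energy at B3LYP-D3(BJ)/def2-SVP.

In the gas phase the reaction energy of the methyl member is 15.4 kcal/mol and that of the hydrogen member 14.4 kcal/mol: a difference of 1.0 kcal/mol, too close to call.

The reaction energies in a conductor-like polarizable continuum model of acetonitrile are 16.6 kcal/mol (the methyl member) and 15.5 kcal/mol (the hydrogen member); the two differ by 1.1 kcal/mol, with the hydrogen member the lower.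

Run the hydrogen member's reaction forwards and the methyl member's backwards, on paper: the energy of that exchange is the hydrogen member's reaction energy less the methyl member's.

The methyl member's reaction energy shifts by +1.2 kcal/mol between the gas phase and the conductor-like model of acetonitrile; the hydrogen member's shifts by +1.1 kcal/mol: the difference goes from -1.0 kcal/mol to -1.1 kcal/mol, a change of 0.1 kcal/mol.

In this class, where 240 pairs of 221 reactions are counted, the median shift of a reaction energy is 0.6 kcal/mol in size, the median change of a difference 0.3 kcal/mol; eight in ten differences change by 0.7 kcal/mol or less; for the 132 pairs that can be ranked in the gas phase, the ranking in the conductor-like model of acetonitrile is the same in 120, reversed in none and too close to call in 12; the pairs counted for the class include this pair.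

For a pair of the class that was not counted, the difference in the gas phase is kept as the estimate in the conductor-like model of acetonitrile, with 0.7 kcal/mol either way covering eight cases out of ten; in 120 of the 132 ranked pairs the lower member stays the same; a difference changes by 0.3 kcal/mol in the median, a reaction energy on its own shifts by 0.6 kcal/mol: at least twice as much; the accuracy of the continuum model is not what these counts test.

This pair: a change of 0.1 kcal/mol in the difference, within the 0.7 kcal/mol that covers eight pairs in ten; in the gas phase no lower member can be named, while in the conductor-like model of acetonitrile the hydrogen member lies lower.

How often such an estimate holds was counted on some computed cases of the class; for further cases it may hold less often.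

Oxidised sulfur needs a larger basis than def2-SVP. With the geometries unchanged, a better level, ωB97M-V/def2-TZVP, gives gas-phase reaction energies of +9.5 kcal/mol for the methyl member and +8.8 kcal/mol for the hydrogen member.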